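What could the forecaster see? Only the drawn structures, the list of changing bonds, and what was asked. No number of any calculation. I put myself in the same seat and read the drawing.

The whole step is `C=C(C)[C:7](O)=[O:8].C[N:4](O)[CH3:9]>>C=C(C)[C:7](O)([O:8][CH3:9])[N:4](C)O`. The acid is `C=C(C)[C:7](O)=[O:8]`. The hydroxylamine is `C[N:4](O)[CH3:9]`. The product is one molecule, `C=C(C)[C:7](O)([O:8][CH3:9])[N:4](C)O`. I go through the bonds. N4-C7 forms. C9-O8 forms. C9-N4 breaks. C7-O8 is drawn double in the acid and single in the product, so C7-O8 drops to a single bond. The reacting atoms N4, C7, O8 and C9 make a ring of four atoms at the transition state. A methyl group sits on nitrogen in the reactant and on oxygen in the product.

Now the forecaster's reasoning. The forecaster reasoned that the methyl carbon would have to be handed from nitrogen to oxygen from the same side, within a narrow angle. It thought this a poor arrangement for substitution at a saturated carbon. Both partial bonds to the methyl carbon should then be strongly stretched. The forecaster judged the carbonyl carbon a weak electrophile and the nitrogen only a moderate nucleophile. The forecaster concluded that the barrier should be very high, as it thought usual for methyl transfers through four centres. It expected attraction between the partners to take a little off that value. For the geometry, the forecaster pictured nitrogen already largely bound to the carbonyl carbon, with the methyl shift as the main motion. The four-membered ring should keep the two contacts of the methyl carbon at similar lengths, the forecaster argued. The forecaster reasoned that the step would cost energy, and with the new nitrogen-carbon bond expected to be largely made, it would call the transition state late.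

The RGD1 data set gives the saddle point and the energies: electronic energies at B3LYP-D3/TZVP in the gas phase, each side as the set optimised it, each molecule on its own. Ours, on the set's geometries, are the bond orders (Wiberg, IAO basis) and the IAO charges, at B3LYP-D3(BJ)/def2-SVP. The set assigned the saddle point to this reaction with a trained classifier, and it reports no path followed from it at a DFT level.

I begin with the geometry of the ring. The new bond to the carbonyl carbon comes out as N4-C7 measuring 1.57 Å at the transition state. Next the methyl carbon and its oxygen contact: the optimised saddle point has C9-O8 measuring 2.07 Å. On that distance, the forecast of 1.98 Å for C9-O8 was 0.09 Å too short, which counts as a hit. The other contact of the methyl carbon is C9-N4 measuring 2.13 Å. The forecast of 2.02 Å for C9-N4 was 0.11 Å too short, which counts as a hit.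

Now the bond orders. How far has each bond come? I note N4-C7 with a bond order of 0.80, and N4-C7 has made 83% of its change in bond order. For the methyl carbon, C9-O8 has made 43% of its change in bond order, and C9-N4 has made 59% of its change in bond order. The former double bond appears as C7-O8 with a bond order of 1.16. Over the set of bonds, the three forming and breaking bonds have made 62% of their change in bond order on average. Where that places the saddle point: the blind forecast that the transition state would be late holds: the transition state is late.

Then the energies. The product side gives a reaction energy that comes to 11.3 kcal/mol. The way back has a 64.1 kcal/mol reverse barrier above the product. The forward climb is a barrier of 75.4 kcal/mol above the separate reactants. As to this height, the blind forecast of 76.0 kcal/mol for the barrier was 0.6 kcal/mol too high, which counts as a hit.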